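Notes to self, groups first, in `C[N:4](O)[CH2:1][C:8](C)(C)[C:6](=O)O>>C[C:8](C)=[CH2:1].C[N:4](O)[C:6](=O)O`: N4 carries a methyl group, a hydroxyl group and C1; C1 is a methylene between N4 and C8; C8 is a quaternary carbon with two methyl groups, C1 and C6; C6 is the carbon of a carboxylic acid group. In this step a carbon-nitrogen bond forms, a carbon-carbon bond breaks, a carbon-nitrogen bond breaks and a carbon-carbon single bond becomes a double bond; the steps of its class, steps that start from one molecule, taken from two public data sets and computed anew, all share this pattern of bonds between the same elements. The sorting looks at the changing bonds and at which of them share an atom, at nothing beyond in the molecule; the members hold up to 10 non-hydrogen atoms.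

The reactant `C[N:4](O)[CH2:1][C:8](C)(C)[C:6](=O)O` is a single molecule, an amino acid with a hydroxylamine nitrogen. Its chain runs N4, C1, C8, C6, so N4 and C6 stand three bonds apart and share no bond as drawn. No formal charge appears in any of the three structures. By label, C8-C6 breaks, and the acid carbon comes off the quaternary carbon. C1-N4 breaks as well, and the nitrogen comes off the methylene. N4-C6 forms, joining the two ends of the chain, and C8-C1 rises to a double bond. Two bonds break and one forms, all within the same step. At the saddle point N4, C1, C8 and C6 form a ring of four atoms. One molecule gives two. The first is isobutene, `[CH2:1]=[C:8](C)C`, with its new double bond between C8 and C1: C1 is now a terminal methylene, and C8 bears two methyl groups and that double bond. The second is `C[N:4](O)[C:6](=O)O`, a carbamic acid, whose new N4-C6 bond puts the acid carbon directly on the nitrogen.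

The geometries come from B3LYP-D3(BJ)/def2-SVP; the barriers, electronic energies in the gas phase, count from the minimum at the reactant end of the path. The barrier of this step: 67.3 kcal/mol at M06-2X/def2-TZVP; 67.5 kcal/mol at ωB97M-V/def2-TZVP; the move, +0.2 kcal/mol. Of its class 419 steps are computed alike: for them that move has a median of +0.1 kcal/mol, and eight of ten lie between -1.2 kcal/mol and +1.2 kcal/mol: this step lies inside that span. In the median the class hardly moves, by +0.1 kcal/mol: what matters is the allowance; the barrier at ωB97M-V/def2-TZVP of a next step computed alike is estimated by its barrier at M06-2X/def2-TZVP with the class's median added, give or take 1.3 kcal/mol: of the steps counted, eight of ten or more bear that out. This step's own two misses: 0.2 kcal/mol with nothing added, 0.1 kcal/mol with the median added (67.4 kcal/mol against 67.5 kcal/mol); the second is within the allowance. The 419 steps counted include this step.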